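Bonds to account for in `C[B:1](C)[O:9][C:7](c1cccc(C#N)c1)=[CH2:3].[CH2:2]=[O:8]>>C[B:1](C)[O:8][CH2:2][CH2:3][C:7](c1cccc(C#N)c1)=[O:9]`: C3-C2 and B1-O8 form, O9-B1 breaks.

The step drawn here, read from left to right, is an aldol addition of a boron enolate to an aldehyde over a ring of six in which boron passes from the enolate's oxygen to the aldehyde's.

Left side, one molecule at a time. `[CH2:3]=[C:7]([O:9][B:1](C)C)c1cccc(C#N)c1` is the boron enolate. Its C7 has a double bond to C3, a methylene end, and a single bond to O9, and it carries a benzene ring. That ring has a cyano group meta to C7. O9 links C7 to B1, and the other two neighbours of B1 are methyl groups. The partner, `[CH2:2]=[O:8]`, is formaldehyde: C2 has two hydrogens and a double bond to O8.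

Right side, a single molecule. Reading `C[B:1](C)[O:8][CH2:2][CH2:3][C:7](=[O:9])c1cccc(C#N)c1` from the boron end: B1 with its two methyl groups, then O8, C2, C3 and C7, with the benzene ring and the ketone oxygen O9 both on C7. C2 and C3 are now both methylene carbons, side by side in a two-carbon link between O8 and C7.

Now the bonds that change without appearing or vanishing. C7-O9 rises to a double bond. C3-C7 drops to a single bond. O8-C2 drops to a single bond. O9 ends up bonded to C7 alone, while O8 ends up between C2 and B1. Going round, the six atoms of the ring are B1, O9, C7, C3, C2 and O8.

One set of geometries, optimised at B3LYP-D3(BJ)/def2-SVP, serves both levels; reaction energies are differences between the separate, relaxed molecules of the two sides; the energies are electronic, in the gas phase. At B3LYP-D3(BJ)/def2-SVP this step's reaction energy is -36.4 kcal/mol; at B3LYP-D3(BJ)/def2-TZVP it is -31.3 kcal/mol, a shift of +5.1 kcal/mol. In this class, with 70 steps counted, shifts run from +4.2 kcal/mol to +5.8 kcal/mol in eight cases of ten, with a median of +5.0 kcal/mol; this step is not among those counted; it lies inside that span. On a further step of the class, the reaction energy at B3LYP-D3(BJ)/def2-TZVP is estimated as the one at B3LYP-D3(BJ)/def2-SVP plus 5.0 kcal/mol; 0.8 kcal/mol is the margin, that span's farthest reach from its median; the margin is on the shift between the two levels alone, not on how accurate either level is. On this step: -36.4 kcal/mol plus 5.0 kcal/mol gives -31.4 kcal/mol, where B3LYP-D3(BJ)/def2-TZVP gives -31.3 kcal/mol; the difference, 0.1 kcal/mol, is inside the margin; without the median shift the two values lie 5.1 kcal/mol apart.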